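Which atoms of these two molecules bond to each other, and what already sits on those atoms?

Start with the groups on the reacting atoms, as the reaction is drawn: `CC(=O)[N-:3]/[N+:5](C)=[N:2]/C.C[C:7](CC#N)=[CH2:9]>>CC(=O)[N:3]1[N:5](C)[N:2](C)[C@:7](C)(CC#N)[CH2:9]1`. The step drawn here, read from left to right, is a 1,3-dipolar cycloaddition of an azimine to an alkene.

The azimine `C/[N:2]=[N+:5](\C)[N-:3]C(C)=O` is an open chain of three nitrogens, N3, N5 and N2. The end atom N3 carries an acetyl group and the formal negative charge. The middle atom N5 carries a methyl group and the formal positive charge. The other end atom, N2, carries a methyl group and is double-bonded to N5. In the alkene `[CH2:9]=[C:7](C)CC#N`, C7 bears a methyl group and a cyanomethyl group, and C9 is a methylene end. Two bonds form in this step, the new bonds N2-C7 and N3-C9. The N2-N5 double bond drops to a single bond, and the C7-C9 double bond drops to a single bond. The product `CC(=O)[N:3]1[CH2:9][C@@:7](C)(CC#N)[N:2](C)[N:5]1C` is a five-membered ring of N3, N5, N2, C7 and C9, and it carries no formal charge.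

Barriers are told in electronic energy, at B3LYP-D3(BJ)/def2-SVP; every barrier is taken from the separated molecules; a solvent model enters by single points alone, on the geometries optimised in the gas phase. For this step a barrier of 7.4 kcal/mol in a conductor-like polarizable continuum model of acetonitrile stands beside one of 6.6 kcal/mol in the SMD (solvation model based on density) continuum model of acetonitrile; the shift with the change of model is -0.8 kcal/mol. Looking at all 224 counted steps of this class, the median of the shifts is -0.7 kcal/mol, and -1.2 kcal/mol to -0.3 kcal/mol is the span of eight in ten; this step is one of the counted; it lies within that span. If a further step of this class is in question, to get the barrier in the SMD model of acetonitrile, take 0.7 kcal/mol off the one in the conductor-like model of acetonitrile, the margin being 0.5 kcal/mol, the span's greatest distance from the median; what the margin covers is the shift's spread among the counted steps, not a model's error; with 0.5 kcal/mol of margin on 0.7 kcal/mol, eight cases of ten share the sign of the shift, while its size runs from -1.2 kcal/mol to -0.3 kcal/mol. Taking this step as the case, 7.4 kcal/mol less 0.7 kcal/mol is 6.7 kcal/mol; the barrier computed in the SMD model of acetonitrile is 6.6 kcal/mol, so that 0.1 kcal/mol lies between the two, inside the margin; with nothing taken off the gap would be 0.8 kcal/mol. On the same geometries the more reliable ωB97M-V/def2-TZVP puts this step's gas-phase barrier 8.2 kcal/mol higher than B3LYP-D3(BJ)/def2-SVP does.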